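The groups around the reacting atoms come straight off the drawing: `CC(C(=O)c1c(Br)cc(O[C@H](C)[C:7](=O)[O-:9])cc1)=C.C([CH2:6][Br:3])=C>>c1(O[C@H](C)[C:7](=O)[O:9][CH2:6]C=C)cc(c(cc1)C(=O)C(=C)C)Br.[Br-:3]`. In the substrate, O9 is a formally negative oxygen on C7. C7 also carries a carbonyl oxygen and is joined to a carbon bearing a methyl group, a hydrogen and the aryl ether oxygen. The aryl ring, with its ring bromine and ketone side chain, is drawn the same on both sides. In the allyl bromide, C6 is a methylene carbon with Br3 on one side and the vinyl group on the other.

The step is a substitution of halide by a carboxylate. One bond forms, O9-C6, and one breaks, C6-Br3. The bromine that leaves is Br3, and the ring bromine stays put.

That leaves some practical questions. How long are the forming and breaking bonds at the saddle point? How straight is the line through O9, C6 and Br3 there? Which partner hands over charge? And how high does the barrier lie?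

The reactant side has C6-Br3 at 1.99 Å at the path's start. The optimised saddle point has 2.07 Å for O9-C6 and 2.48 Å for C6-Br3 in the transition structure. The product side shows an O9-C6 separation of 1.45 Å at the end of the path. For the line through the three atoms, the transition state shows an angle O9-C6-Br3 of 165° in the transition structure.

Lengths alone give only part of the picture. For the next numbers, GFN2-xTB supplied the Wiberg bond orders and the charges. How far have the forming and breaking bonds changed at the transition state? The computation gives O9-C6 with a bond order of 0.27 in the transition structure and C6-Br3 with a bond order of 0.49. O9 is also attached to C7, and that bond deserves a look too. The same structure has C7-O9 with a bond order of 1.42.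

As for the charge, the substrate has given up charge at the transition state, and the allyl bromide has taken up charge at the transition state.

That leaves the height of the step. A neural network potential named OrbMol v2 yielded both energies and geometries. For the energy, gas-phase electronic energy is meant, measured from the complex of both partners, except where stated. This step comes out in the calculation with a 13.6 kcal/mol barrier. The path was traced from one initial conformer. The potential approximates ωB97M-V in def2-TZVPD.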